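The furan `Cl[c:3]1o[cH:4][cH:9][cH:2]1` carries its chlorine on C3, a ring carbon next to the ring oxygen. C4, the other carbon next to that oxygen, bears hydrogen, and C2 and C9 lie between C3 and C4. The aldehyde `FC[CH:7]=[O:6]` has a fluoromethyl group on its carbonyl carbon C7, and O6 is the carbonyl oxygen. One path as drawn is `Cl[c:3]1o[cH:4][cH:9][cH:2]1.FC[CH:7]=[O:6]>>FC[C@H:7]1[C@@:3]2(Cl)O[C@H:4]([CH:9]=[CH:2]2)[O:6]1`.

Two bonds form in every path, and the product is bicyclic. C7-O6 drops to a single bond, C3-C2 and C9-C4 drop to single bonds, and C2-C9 rises to a double bond. The fork lies in which end meets which. In the ortho pairing C3-C7 forms and C4-O6 closes, leading for the exo path to `FC[C@@H:7]1[O:6][C@H:4]2[CH:9]=[CH:2][C@:3]1(Cl)O2`. In the meta pairing C4-C7 forms and C3-O6 closes, leading for the exo path to `FC[C@H:7]1[O:6][C@:3]2(Cl)[CH:2]=[CH:9][C@H:4]1O2`. As drawn, C3 in the meta products bears the chlorine and two oxygens, while C3 in the ortho products bears the chlorine, one oxygen and C7. Each pairing comes as an exo and an endo path with the same bonds, which gives four paths: exo ortho, exo meta, endo ortho and endo meta.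

From these structures the forecaster reasoned that C7 would be the electrophilic end of the carbonyl group. It reasoned that the carbon-carbon bond would run ahead of the carbon-oxygen bond. The forecaster argued that a bond from C4 to C7 would leave positive charge on C3, where the chlorine and the ring oxygen should stabilise it. The forecaster thought that the ortho pairing would force the chlorine against the fluoromethyl group and would put the cationic character on the bare carbon C4. It judged that the endo placement would cost repulsion against the ring and the chlorine in each pairing. The forecaster expected that the barriers would rise in the order exo meta, endo meta, exo ortho, endo ortho.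

The level is ωB97M-V/def2-TZVP//B3LYP-D3(BJ)/def2-SVP in the gas phase, the energies are given in electronic energy and a barrier is counted from the separated molecules, unless something else is named. The blind forecast that the barriers would rise in the order the exo meta path, the endo meta path, the exo ortho path and the endo ortho path does not hold: in rising order of the barrier in electronic energy above the separated molecules at ωB97M-V/def2-TZVP//B3LYP-D3(BJ)/def2-SVP in the gas phase: the endo meta path, 20.1 kcal/mol, and the exo meta path, 20.1 kcal/mol, about the same; the endo ortho path, 21.6 kcal/mol; the exo ortho path, 23.3 kcal/mol.

What do the saddle points look like? By bond order is meant the Wiberg bond order in the IAO basis, by charge the IAO charge, at B3LYP-D3(BJ)/def2-SVP. The reacting atoms form a ring of six atoms at each saddle point, and the transition state is central in all four paths. In the ortho pairing the optimised structures have C3-C7 at 1.93 Å and C4-O6 at 1.99 Å at the transition state of the exo ortho path, beside C3-C7 at 1.90 Å and C4-O6 at 1.99 Å at the transition state of the endo ortho path. In the meta pairing the corresponding distances are C4-C7 at 1.84 Å and C3-O6 at 2.06 Å at the transition state of the exo meta path and C4-C7 at 1.84 Å and C3-O6 at 2.04 Å at the transition state of the endo meta path. At the transition state of the exo meta path, C4-C7 is further along than C3-O6, and at the transition state of the endo meta path, C3-O6 is less advanced than C4-C7.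

The comparison of the barriers begins with the meta pairing. For its two paths, the barrier in electronic energy above the separated molecules at ωB97M-V/def2-TZVP//B3LYP-D3(BJ)/def2-SVP in the gas phase of the endo meta path and that of the exo meta path lie 0.0 kcal/mol apart, which counts as about the same. On that pair, the endo meta path and the exo meta path lie too close to name a winner. For the endo ortho path, the barrier in electronic energy above the separated molecules at ωB97M-V/def2-TZVP//B3LYP-D3(BJ)/def2-SVP in the gas phase of the endo meta path lies 1.5 kcal/mol below that of the endo ortho path. For the exo ortho path, the barrier in electronic energy above the separated molecules at ωB97M-V/def2-TZVP//B3LYP-D3(BJ)/def2-SVP in the gas phase of the endo meta path lies 3.2 kcal/mol below that of the exo ortho path. Across the four paths the calculation finds a range of 3.2 kcal/mol between the lowest and the highest value of the barrier in electronic energy above the separated molecules at ωB97M-V/def2-TZVP//B3LYP-D3(BJ)/def2-SVP in the gas phase in the series.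

Charges on the ring carbons come next. The calculation places 0.13 e on C3 at the transition state of the exo ortho path and 0.18 e on C4. The endo partner of that path has 0.14 e on C3 at the transition state of the endo ortho path and 0.18 e on C4. The meta pairing shows 0.27 e on C3 at the transition state of the exo meta path and 0.03 e on C4. Its endo path has 0.27 e on C3 at the transition state of the endo meta path and 0.04 e on C4.

The four bicyclic products can also be set against the starting molecules: in rising order of the reaction energy in electronic energy between the separate, relaxed molecules of the two sides at ωB97M-V/def2-TZVP//B3LYP-D3(BJ)/def2-SVP in the gas phase: the exo meta path, -4.2 kcal/mol; the endo meta path, -2.9 kcal/mol, and the exo ortho path, -2.7 kcal/mol, and the endo ortho path, -2.2 kcal/mol, about the same.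

The exo paths also have a 20.8 kcal/mol barrier in electronic energy above the separated molecules at B3LYP-D3(BJ)/def2-SVP in the gas phase on the exo ortho path. Beside this stands a 17.7 kcal/mol barrier in electronic energy above the separated molecules at B3LYP-D3(BJ)/def2-SVP in the gas phase on the exo meta path. The endo paths have a 19.4 kcal/mol barrier in electronic energy above the separated molecules at B3LYP-D3(BJ)/def2-SVP in the gas phase on the endo ortho path. With it goes a 17.9 kcal/mol barrier in electronic energy above the separated molecules at B3LYP-D3(BJ)/def2-SVP in the gas phase on the endo meta path.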